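Notes to self, starting from the drawing: `C[C:5](O)=[O:9].CO[CH2:8][NH2:6]>>[H]/[N:6]=[CH:8]/OC.C[CH:5](O)[OH:9]`. On the acid side, a methyl group and a hydroxyl group sit on C5 beside its double bond to O9; on the amine side, a methoxy group sits on C8, next to the amino nitrogen N6. A carbon-hydrogen bond forms, a hydrogen-oxygen bond forms, a carbon-hydrogen bond breaks, a hydrogen-nitrogen bond breaks, a carbon-nitrogen single bond becomes a double bond and a carbon-oxygen double bond becomes a single bond: this pattern the step shares with the other members of its class, steps that start from two molecules, all from a public data set, all recomputed alike. The class takes in which changing bonds share an atom and leaves out all else in a structure; in size the members go up to 9 non-hydrogen atoms.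

The two molecules are acetic acid and methoxymethanamine, both drawn neutral. In the amine, C8 bears two hydrogens, H8 among them, and N6 bears two hydrogens, H6 among them. Both transferred hydrogens come from this one molecule and both end on the carbonyl group of the acid, one on each of its atoms. H8 passes from carbon to carbon: the H8-C8 bond breaks and the C5-H8 bond forms. H6 passes from nitrogen to oxygen: the H6-N6 bond breaks and the O9-H6 bond forms. C8-N6 rises to a double bond and C5-O9 drops to a single bond. At the saddle point the reacting atoms form a ring of six atoms: C5, O9, H6, N6, C8 and H8. The products are methyl formimidate, where the new double bond joins a carbon bearing the methoxy group and one hydrogen to a nitrogen bearing one hydrogen, and ethane-1,1-diol, whose C5 now bears the former H8 and two hydroxyl groups.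

Counted from the separated molecules: electronic energies, gas phase, geometries from B3LYP-D3(BJ)/def2-SVP throughout. The barrier of this step: 35.8 kcal/mol at B3LYP-D3(BJ)/def2-SVP; 44.9 kcal/mol at ωB97M-V/def2-TZVP; the move, +9.1 kcal/mol. The 47 steps of its class computed alike show +9.7 kcal/mol in the median for that change, eight of ten between +8.6 kcal/mol and +10.5 kcal/mol: this step lies inside that span. With the median of the class added, the barrier at B3LYP-D3(BJ)/def2-SVP met the one at ωB97M-V/def2-TZVP within 1.1 kcal/mol in eight of ten or more of the counted steps; the same sum and allowance serve for a next step computed alike. Two distances for this step: 9.1 kcal/mol between its barriers at B3LYP-D3(BJ)/def2-SVP and at ωB97M-V/def2-TZVP as they stand, 0.6 kcal/mol once the median is added (45.5 kcal/mol): the latter is within the allowance. This step belongs to the 47 steps counted.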